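In `c1cc([C:7]#[N+:1][N-:5][CH:9]=[CH2:6])ccn1>>c1cc([C:7]2=[N:1][N:5]=[CH:9][CH2:6]2)ccn1`, a pyridine ring sits on the nitrile carbon C7, attached through the ring carbon opposite its nitrogen atom, and a vinyl group, made up of C9 and C6, sits on N5.

As drawn, from left to right, this step is a 1,5-electrocyclisation of an N-vinyl nitrile imine.

The reactant is one molecule in which C7, N1, N5, C9 and C6 form a chain, with the pyridine ring at one end and a methylene group, C6, at the other. C9 bears one hydrogen atom. N1 carries a formal positive charge and N5 a formal negative charge. C7-N1 is drawn as a triple bond and C9-C6 as a double bond.

The product is also one molecule: a five-membered ring with two adjacent nitrogen atoms, bearing the pyridine ring as its substituent. It is drawn with formal charges on neither nitrogen atom.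

The new bond is C7-C6, which forms between the two ends of the chain and closes the ring. No bond is drawn as broken outright. C9-C6 drops to a single bond, and N5-C9 rises to a double bond. C7-N1 is a double bond on the product side, one of the three bonds between these atoms being gone.

A reaction energy here is the product side's energy less the reactant side's, taken between the reactant and the product, each at its lowest located minimum; throughout this class one molecule becomes another; the geometries, the harmonic frequencies and the energies all come from one level, B3LYP-D3(BJ)/def2-SVP in the gas phase.

A correction of +1.5 kcal/mol leads from this step's reaction energy of -37.6 kcal/mol in electronic energy to -36.1 kcal/mol with zero-point energy.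

With the count of molecules unchanged no vibration is won from free motion or lost to it; each vibration holds zero-point energy even at absolute zero, and the correction comes from how stiff the vibrations are on either side.

Leaving the class aside and counting all 14,077 computed steps in which one molecule becomes another, none larger than 26 non-hydrogen atoms, around a median of 0.0 kcal/mol, four in five of the corrections lie from -0.9 kcal/mol to +1.8 kcal/mol; without a class to go by, the estimate is the electronic reaction energy itself, give or take 1.8 kcal/mol.

Narrowed to this class (133 counted steps) the median correction is +1.5 kcal/mol and four in five fall between +1.2 kcal/mol and +1.7 kcal/mol; the step told here stands inside that range.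

The reaction energy with zero-point energy of a further step of this class is estimated by its electronic reaction energy plus 1.5 kcal/mol, the margin being 0.3 kcal/mol (how far that range reaches from its median); such a margin covers the correction alone and says nothing of how accurate either reaction energy is.

Worked on this step, the rule by the count of molecules keeps -37.6 kcal/mol; computed: -36.1 kcal/mol; 1.5 kcal/mol apart, inside the count's margin of 1.8 kcal/mol.

The class's rule on this step: -37.6 kcal/mol plus 1.5 kcal/mol gives -36.1 kcal/mol, which is the computed value to the tenth; here the class's rule comes nearer. With the geometries unchanged, a better level, ωB97M-V/def2-TZVP, gives this step an electronic reaction energy of -50.1 kcal/mol.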